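A: Read the left side of `N#Cc1ccc([C@@H:3]2[CH2:10][C@H:2]3[CH:1]=[CH:9][C@@H:7]2[CH:6]=[CH:5]3)cc1>>N#Cc1ccc([CH:3]=[CH2:10])cc1.[cH:2]1[cH:1][cH:9][cH:7][cH:6][cH:5]1`: C3 carries an aryl ring with a cyano group para to it, C10 beside it is a bare methylene, and C2 and C7 are the bridgeheads. Each bridgehead touches two double bonds, one between C1 and C9, the other between C5 and C6.

B: What must change on the way to the right side?

A: C2-C10 breaks and C7-C3 breaks. C3-C10 rises to a double bond. The aryl ring then carries a vinyl group, and C1, C2, C5, C6, C7 and C9 leave as benzene. The step drawn here, read from left to right, is a retro-Diels-Alder loss of an alkene from a bicyclooctadiene to an arene.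

B: What would one expect from these structures alone?

A: The forecaster reasoned that both bonds would break in one motion. It reasoned that the new benzene ring should supply the driving force. It argued that C7-C3 would stretch further than C2-C10, and that the aryl ring on C3 would ease the climb.

B: And the overall balance?

A: The forecaster thought that exchanging two sigma bonds for two pi bonds would offset part of that gain. The forecaster expected conjugation of the vinyl group with the aryl ring to push the balance further, so the reaction should end downhill.

B: How high is the climb, then?

A: Unless something else is named, an energy here is an electronic energy at ωB97M-V/def2-TZVP on geometries from B3LYP-D3(BJ)/def2-SVP in the gas phase and a barrier is counted from the reactant at its lowest located minimum. The step faces a barrier of 31.3 kcal/mol above the reactant at its lowest located minimum, in electronic energy at ωB97M-V/def2-TZVP//B3LYP-D3(BJ)/def2-SVP in the gas phase. The blind forecast of 31.0 kcal/mol for the barrier in electronic energy above the reactant at its lowest located minimum at ωB97M-V/def2-TZVP//B3LYP-D3(BJ)/def2-SVP in the gas phase came out 0.3 kcal/mol too low, which counts as a hit.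

B: What is the first correction to that?

A: With it the calculation has a barrier of 28.8 kcal/mol above the reactant at its lowest located minimum, in electronic energy with zero-point energy at ωB97M-V/def2-TZVP//B3LYP-D3(BJ)/def2-SVP in the gas phase.

B: And enthalpy?

A: The enthalpy of activation is the heat content of the saddle point minus that of the reactant, with vibrations and thermal motion included. For this step the calculation arrives at a barrier of 29.2 kcal/mol above the reactant at its lowest located minimum, in enthalpy at ωB97M-V/def2-TZVP//B3LYP-D3(BJ)/def2-SVP in the gas phase.

B: What comes after that?

A: The harmonic treatment yields a barrier of 28.4 kcal/mol above the reactant at its lowest located minimum, in free energy (harmonic, 1 atm) at ωB97M-V/def2-TZVP//B3LYP-D3(BJ)/def2-SVP in the gas phase.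

B: What about the low modes?

A: Grimme's treatment yields a barrier of 28.4 kcal/mol above the reactant at its lowest located minimum, in free energy (low modes after Grimme, 1 atm) at ωB97M-V/def2-TZVP//B3LYP-D3(BJ)/def2-SVP in the gas phase.

B: And the standard state?

A: A change of standard state gives a barrier of 28.4 kcal/mol above the reactant at its lowest located minimum, in free energy (harmonic, 1 M) at ωB97M-V/def2-TZVP//B3LYP-D3(BJ)/def2-SVP in the gas phase, and with Grimme's treatment a barrier of 28.4 kcal/mol above the reactant at its lowest located minimum, in free energy (low modes after Grimme, 1 M) at ωB97M-V/def2-TZVP//B3LYP-D3(BJ)/def2-SVP in the gas phase.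

B: Where else can the count start?

A: Another zero yields a barrier of 31.3 kcal/mol above the minimum at the reactant end of the path, in electronic energy at ωB97M-V/def2-TZVP//B3LYP-D3(BJ)/def2-SVP in the gas phase.

B: Where does the step lead?

A: The path ends with a reaction energy that comes to -6.9 kcal/mol between the minima at the two ends of the path, in electronic energy at ωB97M-V/def2-TZVP//B3LYP-D3(BJ)/def2-SVP in the gas phase. A second figure is a reaction energy that comes to -13.9 kcal/mol between the minima at the two ends of the path, in electronic energy at B3LYP-D3(BJ)/def2-SVP in the gas phase. The products show a reaction energy that comes to -2.6 kcal/mol between the separate, relaxed molecules of the two sides, in electronic energy at ωB97M-V/def2-TZVP//B3LYP-D3(BJ)/def2-SVP in the gas phase.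

B: The blind forecast of -6.0 kcal/mol for the reaction energy in electronic energy between the separate, relaxed molecules of the two sides at ωB97M-V/def2-TZVP//B3LYP-D3(BJ)/def2-SVP in the gas phase came out 3.4 kcal/mol too low.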